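Here is the step you asked about, `[Rh+2:2]<-1<-2<-3<-4([O:4]C(=[O:6])C)(<-[cH]5[cH-]4[cH]1[cH]3[cH]52)<-[n:3]1c(/N=C/C2=C(OC(C)(OC2=O)C)O)ccnc1-c1[cH:5]cncc1>>[Rh+2:2]<-1<-2<-3<-4<-5(<-[cH]6[cH]1[cH-]2[cH]3[cH]46)([c:5]1cnccc1-c1[n:3]5c(/N=C/C2C(=O)OC(C)(C)OC=2O)ccn1)<-[O:4]=C(C)[OH:6]`. Start at the far end, at the six-membered ring that holds two ring oxygens, with a carbon carrying two methyl groups between them. One ring carbon there carries a hydroxy group, another carries a carbonyl, and the carbon between those two carries a carbon joined by a double bond to a nitrogen. That nitrogen sits on a pyrimidine ring, on the carbon beside N3. The carbon on the other side of N3 holds a pyridine ring, and the pyridine carbon beside that link is C5, which carries H5. From N3 the walk reaches the metal, Rh2.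

Both energies and geometries rest on the neural network potential OrbMol v2.

Arrows mark atoms through which ligands lend electrons to the metal, and arrows from neighbouring carbons stand for one side-on hold. At the start Rh2 bears cyclopentadienyl and acetate. The acetate reaches the metal through O4 and keeps O6 as its outer oxygen. At the start C5 is within reach of Rh2, a contact that is not drawn. The system bears a single positive charge in all, and no counterion was included. What happens here is a carbon-hydrogen cleavage at rhodium in which a bound carboxylate takes the hydrogen. By the drawing, Rh2-C5 and H5-O6 form, and C5-H5 breaks.

A forecaster saw the drawing, the type of step and a note on the start, and no number. The forecaster took the metal for a fairly electrophilic cationic centre, with a bare ring, and read the acetate, held through O4 alone, as leaving O6 free to swing toward H5. Because C5 already touched the metal, the forecaster judged the costly opening of a chelate and the approach of the arene largely paid for, and looked for a modest climb. The electron-poor pyridine ring made H5 fairly acidic, which suggested a saddle like a proton transfer, with the new bond from Rh2 to C5 almost complete and H5 roughly shared between C5 and O6. The forecaster then weighed the strong bond to the aryl carbon against the loss of the anionic acetate donor in a bare cation, and settled on a mildly downhill step.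

Now to your question: how tall is the climb? OrbMol v2 aims to copy ωB97M-V/def2-TZVPD; a small network trained at that level on like steps corrected its electronic energies. The barrier starts from the form with a free carboxylate arm, not from the chelate. The zero is the first minimum, in gas-phase electronic energy. From there the path makes a climb of 7.0 kcal/mol to the saddle point. The path was traced from a single starting conformer. The guess of 8.0 kcal/mol for the barrier ended up 1.0 kcal/mol too high. Electronic energies include no zero-point energy, and a hydrogen moves in this step.

Then look at where the path ends. The second minimum sits 14.9 kcal/mol below the first. For end minus start the guess came to -4.0 kcal/mol, 10.9 kcal/mol too high.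

The geometry comes next, starting with the bond that closes the new ring. Rh2-C5 moves from 2.45 Å in the first minimum to 2.21 Å in the transition state and to 2.02 Å in the second minimum. For Rh2-C5 in the transition structure the guess was 2.17 Å, 0.04 Å too short. Then follow the hydrogen as it leaves carbon. C5-H5 passes from 1.08 Å in the first minimum to 1.25 Å in the transition state. On C5-H5 at the saddle the forecaster named 1.33 Å, which is 0.08 Å too long. H5-O6 passes from 1.44 Å at the transition state to 0.98 Å in the second minimum. At the transition state the angle C5-H5-O6 comes to 164°.

The remaining readings describe the surroundings of the metal. At the saddle point Rh2-O4 reads 2.07 Å; it is 2.03 Å in the first minimum and 2.13 Å in the second minimum. Rh2-N3 moves from 2.11 Å through 2.09 Å in the transition state to 2.10 Å. The angle O4-Rh2-C5 is 101° in the transition structure. The angle N3-Rh2-C5 moves from 78° at the transition state to 79° in the second minimum. The earlier and later steps of the cycle were not computed.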